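`C/[CH:9]=[CH:8]/CC#N.Clc1ccc([C:7](=[O:1])[O:5][OH:10])cc1>>C[C@@H:9]1[C@@H:8](CC#N)[O:10]1.Clc1ccc([C:7]([OH:1])=[O:5])cc1`

`C/[CH:9]=[CH:8]/CO.Clc1ccc([C:7](=[O:1])[O:5][OH:10])cc1>>C[C@@H:9]1[C@@H:8](CO)[O:10]1.Clc1ccc([C:7]([OH:1])=[O:5])cc1`

As drawn, from left to right, either reaction is an epoxidation of an alkene by a peracid (the Prilezhaev reaction).

Both reactions use the same oxidant, a peracid whose benzene ring carries a chlorine atom para to the carbonyl carbon C7. In its peracid group, C7 is doubly bonded to O1 and linked through O5 to O10, and O10 bears the hydrogen H10. Each alkene has the double bond C9-C8, with a methyl group on C9. The cyanomethyl member and the hydroxymethyl member share these named atoms and the same bond changes. C9-O10 and C8-O10 form, so O10 bridges the two alkene carbons. O10-O5 breaks and O10-H10 breaks. H10-O1 forms, which places the hydrogen on the carbonyl oxygen of the peracid. C9-C8 drops to a single bond, O5-C7 rises to a double bond and C7-O1 drops to a single bond. The one group that is changed sits on C8, an atom that gains a bond to O10. In the cyanomethyl member, C8 carries a methylene unit bonded to a cyano group. In the hydroxymethyl member, that methylene unit bears a hydroxyl group instead. Each reaction yields two products. One is an epoxide, a three-membered ring of two carbons and one oxygen, with the methyl group on one ring carbon and the cyanomethyl or hydroxymethyl group on the other. The second product, common to both reactions, is the chlorobenzoic acid.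

Electronic energy and the level B3LYP-D3(BJ)/def2-SVP hold for every barrier here; both media are asked on one set of geometries, optimised in the gas phase; gaps of 1.0 kcal/mol or less are left uncalled; for either member a barrier is the height above the separated molecules. The cyanomethyl member comes to a barrier of 11.5 kcal/mol in the gas phase, the hydroxymethyl member to one of 5.7 kcal/mol: the hydroxymethyl member has the lower one, by 5.8 kcal/mol. In a conductor-like polarizable continuum model of acetonitrile the calculation gives 9.3 kcal/mol for the cyanomethyl member and 5.8 kcal/mol for the hydroxymethyl member, a gap of 3.5 kcal/mol with the hydroxymethyl member as the lower. The change from the gas phase to the conductor-like model of acetonitrile moves the cyanomethyl member's barrier by -2.2 kcal/mol and the hydroxymethyl member's by +0.1 kcal/mol; the gap between the two, counted as the hydroxymethyl member's barrier less the cyanomethyl member's, changes from -5.8 kcal/mol to -3.5 kcal/mol, by 2.3 kcal/mol. Taking the counted pairs of the class together, 539 pairs of 397 reactions, 1.7 kcal/mol is the median size of a barrier's move and 0.5 kcal/mol that of a gap's; eight of ten gaps move by 1.3 kcal/mol or less; counted over the 380 pairs whose gap is called in the gas phase: the same order in the conductor-like model of acetonitrile in 320, the other order in 3, too close to call in 57; this pair is one of those counted. For a further pair of this class, the gap in the conductor-like model of acetonitrile is estimated as the gap in the gas phase, plus or minus 1.3 kcal/mol in eight cases of ten; the barriers themselves move at least twice as far: 1.7 kcal/mol in the median against 0.5 kcal/mol; these numbers leave aside how near the continuum model comes to the truth. For this pair the gap's move is 2.3 kcal/mol: beyond the 1.3 kcal/mol of eight in ten; the hydroxymethyl member has the lower barrier in the gas phase and in the conductor-like model of acetonitrile alike: the order holds.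

How often such an estimate holds was counted on some computed cases of the class; for further cases it may hold less often.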